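Student: Here are a nitrone and a cyano compound; what does each bring to this step, and which bonds are different on the product side?

Tutor: Let us take it from the drawing, `C=C/[CH:5]=[N+:4](/C)[O-:8].CCS(=O)(=O)[C:1]#[N:9]>>C=C[C@H:5]1[N:4](C)[O:8][C:1](S(=O)(=O)CC)=[N:9]1`. The left side holds two molecules. In `C=C/[CH:5]=[N+:4](/C)[O-:8]` a vinyl group sits on C5 and a methyl group on N4, C5-N4 is a double bond, N4 has a formal positive charge, and O8 has a formal negative charge. In `CCS(=O)(=O)[C:1]#[N:9]` an ethylsulfonyl group sits on C1, the carbon of the cyano group, and C1 is triply bonded to N9.

The step drawn here, read from left to right, is a 1,3-dipolar cycloaddition of a nitrone to a cyano group.

The right side holds one molecule, `C=C[C@H:5]1[N:4](C)[O:8][C:1](S(=O)(=O)CC)=[N:9]1`, a five-membered ring made of C5, N4, O8, C1 and N9. Two bonds are new there, each joining one molecule of the left side to the other: C5-N9 forms, and O8-C1 forms. C5-N4 drops to a single bond. N9-C1, triple on the left, is drawn double on the right. No pair of bonded atoms comes apart. The formal charges on N4 and O8 are gone from the drawing. C5, which carries a hydrogen on both sides, is a stereocentre in the product, and the drawing gives it one configuration.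

The geometries, the harmonic frequencies and the energies all come from one level, B3LYP-D3(BJ)/def2-SVP in the gas phase; throughout this class two molecules become one; the two reaction energies told here are taken between the separate, relaxed molecules of the two sides, as the product side's energy less the reactant side's; ideal gases, 1 atm for each species, 298.15 K: so the free energies are defined; the entropy term is the step's change of entropy times minus the temperature, and entropy that is lost gives that term a plus sign. In electronic energy the reaction energy is -26.6 kcal/mol, in free energy -10.1 kcal/mol: this step's correction comes to +16.5 kcal/mol. By itself the entropy term is +14.2 kcal/mol: of two molecules' translation and rotation only one molecule's is left in the product; zero-point energy and thermal enthalpy account for the other +2.3 kcal/mol of the correction. Whatever the class, over 30,148 computed steps in which two molecules become one, the largest with 28 non-hydrogen atoms, the middle one of the corrections is +18.1 kcal/mol; four in five stay between +16.0 kcal/mol and +19.8 kcal/mol; without a class to go by, the rule by the count of molecules gives the estimate: the electronic reaction energy plus 18.1 kcal/mol, with a margin of 2.1 kcal/mol. The margin is too narrow for some kinds of joining, though, whose correction is only about 15 kcal/mol. +16.5 kcal/mol is the median correction of 69 counted steps of this one class; four in five of them lie from +15.8 kcal/mol to +17.2 kcal/mol; the step told here stands inside that range. With the class known, add 16.5 kcal/mol to a further step's electronic reaction energy to get the one in free energy, with a margin of 0.7 kcal/mol, which is that range's greatest distance from the median and holds at least four in five of the counted corrections; neither margin says how accurate a reaction energy is at this level: each measures the spread of the correction. This step by the count of molecules: -8.5 kcal/mol, against -10.1 kcal/mol from the calculation, a gap of 1.6 kcal/mol, inside the count's margin of 2.1 kcal/mol. The class's rule on this step: -26.6 kcal/mol plus 16.5 kcal/mol gives -10.1 kcal/mol, which is the computed value to the tenth; the nearer estimate is the class's.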